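`C[B:3](C)[C@H:7]1[CH:4]=[CH:9][CH:8]=[C:6]1F>>C[B:3](C)[C@@H:4]1[CH:7]=[C:6](F)[CH:8]=[CH:9]1`

`C[B:3](C)[C@H:7]1[CH:4]=[CH:9][CH:8]=[C:6]1Br>>C[B:3](C)[C@@H:4]1[CH:7]=[C:6](Br)[CH:8]=[CH:9]1`

The two reactions drawn here belong to one class: read from left to right, each is a [1,5]-sigmatropic shift of a boryl group around a cyclopentadiene ring.

The fluoro member carries a fluorine atom on C6 where the bromo member carries a bromine atom; the two structures differ in nothing else. Each reactant is a substituted cyclopentadiene: the saturated ring carbon C7 bears a hydrogen and a dimethylboryl group, attached through boron atom B3, and the ring double bonds are C4-C9 and C8-C6. In both reactions the B3-C4 bond forms and the B3-C7 bond breaks. C7-C6 and C9-C8 each rise to a double bond, and C4-C9 and C8-C6 each drop to a single bond. The halogen sits on C6, next to C7, the atom that loses its bond to boron. Each product is again a substituted cyclopentadiene, with the dimethylboryl group on the saturated ring carbon C4 and the halogen on C6, now doubly bonded to C7.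

The level B3LYP-D3(BJ)/def2-SVP and the gas phase apply to every barrier here; one set of geometries, from B3LYP-D3(BJ)/def2-SVP, serves both kinds of energy, and the harmonic frequencies come from there too; both members' barriers are counted from the reactant at its lowest located minimum; gaps of 1.0 kcal/mol or less are left uncalled; for the free energies every molecule counts as an ideal gas at 1 atm and 298.15 K.

The barriers in electronic energy are 3.5 kcal/mol for the fluoro member and 4.7 kcal/mol for the bromo member: the two lie 1.2 kcal/mol apart, and the fluoro member has the lower barrier.

The fluoro member comes to a barrier of 4.7 kcal/mol in free energy, the bromo member to one of 5.5 kcal/mol; with 0.8 kcal/mol between the two, the barriers are too close to call.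

The fluoro member's barrier moves by +1.2 kcal/mol from electronic energy to free energy, the bromo member's by +0.8 kcal/mol: the gap (the bromo member's barrier less the fluoro member's) goes from +1.2 kcal/mol to +0.8 kcal/mol and so moves by 0.4 kcal/mol.

Over 71 counted pairs, made of 53 reactions of this class, 0.6 kcal/mol is the median size of a barrier's move and 0.3 kcal/mol that of a gap's; eight of ten gaps move by 0.7 kcal/mol or less; counted over the 45 pairs whose gap is called in electronic energy: the same order in free energy in 36, the other order in none, too close to call in 9; the count takes in this pair too.

Should a further pair of this class come up, what the gap is in electronic energy serves as the estimate in free energy, and eight of ten stay within 0.7 kcal/mol of that; a barrier by itself moves by 0.6 kcal/mol in the median, at least twice as far as a gap (0.3 kcal/mol); what is counted is what the change of the kind of energy does to a pair's gap, not the error of the harmonic treatment.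

For this pair the gap's move is 0.4 kcal/mol: within the 0.7 kcal/mol that covers eight cases of ten; the pair's order, called in electronic energy, comes too close to call in free energy.

How often such an estimate holds was counted on some computed cases of the class; for further cases it may hold less often.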